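Start with the drawing of the cyclopropyl member: `C[C:8]1=[CH:3][C@H:6]2[C:9](=O)[O:4][C@@H:10]1[CH:1]=[C:5]2C1CC1`. C6 carries C9, the carbonyl carbon of the bridge, and C10 carries the ring oxygen O4. C3-C8 and C5-C1 are the two ring double bonds as drawn. C5 bears the cyclopropyl group and sits next to C6, with C1 between it and C10. The partner, `C[C:8]1=[CH:3][C@H:6]2[C:9](=O)[O:4][C@@H:10]1[CH:1]=[C:5]2C(F)(F)F`, has a trifluoromethyl group on C5 and is otherwise the same molecule. The group that varies stands on neither C6 nor C10, one atom away from C6. The step as drawn is `C[C:8]1=[CH:3][C@H:6]2[C:9](=O)[O:4][C@@H:10]1[CH:1]=[C:5]2C1CC1>>C[c:8]1[cH:3][cH:6][c:5](C2CC2)[cH:1][cH:10]1.O=[C:9]=[O:4]`: C6-C9 and C10-O4 break, C9 and O4 leave as carbon dioxide, and the six ring carbons end up as a benzene ring.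

The forecaster pictured the carbon frame taking on positive charge over C10, C1 and C5 as O4 left. The forecaster reasoned that a cyclopropyl group would donate through its bent bonds and stabilize a partly positive C5. A trifluoromethyl group should do the opposite and destabilize positive charge at C5. The forecaster concluded that the cyclopropyl member would have the lower barrier, and it expected a clear margin.

What follows is electronic energy at ωB97M-V/def2-TZVP on geometries from B3LYP-D3(BJ)/def2-SVP in the gas phase wherever nothing else is named, with each barrier counted from the reactant at its lowest located minimum. The blind forecast that the cyclopropyl member would have the lower barrier holds: the barrier in electronic energy above the reactant at its lowest located minimum at ωB97M-V/def2-TZVP//B3LYP-D3(BJ)/def2-SVP in the gas phase for the cyclopropyl member, 18.3 kcal/mol, is lower than that for the trifluoromethyl member, 21.2 kcal/mol. From one member to the other, the barrier in electronic energy above the reactant at its lowest located minimum at ωB97M-V/def2-TZVP//B3LYP-D3(BJ)/def2-SVP in the gas phase of the cyclopropyl member lies 2.9 kcal/mol below that of the trifluoromethyl member. As for the size of the gap, the blind forecast of 2.5 kcal/mol for the gap by which the cyclopropyl member would lie below the other, both barriers taken in electronic energy above the reactant at its lowest located minimum at ωB97M-V/def2-TZVP//B3LYP-D3(BJ)/def2-SVP in the gas phase, came out 0.4 kcal/mol too small, which counts as a hit.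

Now the transition states, with one convention to note down: charges are IAO charges and bond orders are Wiberg bond orders in the IAO basis, at B3LYP-D3(BJ)/def2-SVP. The group stands one atom from C6. The bond to ask about next is C6-C9. C6-C9 at the transition state of the cyclopropyl member, 1.70 Å, is shorter than that bond at the transition state of the trifluoromethyl member, 1.76 Å. Both breaking bonds in one view: C6-C9 at 1.70 Å and C10-O4 at 1.95 Å at the transition state of the cyclopropyl member, against C6-C9 at 1.76 Å and C10-O4 at 1.93 Å at the transition state of the trifluoromethyl member. For the remaining geometry and the charges, the two members are about the same in the C10-O4 distance, the charge on C6, the charge on C10, the charge on O4 and the charge on C9, all at the transition state.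

Within each member, the two bonds compare like this: at the transition state of the cyclopropyl member, C6-C9 is less advanced than C10-O4, and at the transition state of the trifluoromethyl member, C6-C9 is less advanced than C10-O4. As for the place on the path, the transition state is early in both members.

At the end of the path sit the substituted ring and carbon dioxide, and the reaction energy in electronic energy between the separate, relaxed molecules of the two sides at ωB97M-V/def2-TZVP//B3LYP-D3(BJ)/def2-SVP in the gas phase for the cyclopropyl member, -39.8 kcal/mol, is higher than that for the trifluoromethyl member, -43.6 kcal/mol.

Back to the barriers, now with the method used for the geometries: the barrier in electronic energy above the reactant at its lowest located minimum at B3LYP-D3(BJ)/def2-SVP in the gas phase for the cyclopropyl member, 13.3 kcal/mol, is lower than that for the trifluoromethyl member, 16.1 kcal/mol.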